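On seeing `S(c1[c:9](cccc1)[CH:3]=[CH2:8])(=O)(=O)c1ccc(NC(c2cc(nn2C)C(F)(F)F)=O)cc1.C[CH:2]C>>n1c(C(F)(F)F)cc(n1C)C(=O)Nc1ccc(cc1)S(=O)(c1cccc[c:9]1[CH:3][CH2:8][CH:2](C)C)=O`, the forecaster thought of the isopropyl radical attacking the terminal carbon C8 of the vinyl group. The change drawn is an addition of a carbon radical to the methylene end of a vinyl arene. The substrate carries that vinyl group on a benzene ring, with a sulfonyl group on the neighbouring ring carbon. C8-C2 is the one bond drawn as forming, and the drawn product has its radical centre at C3, next to the ring.

The forecaster reasoned that attack at this unsubstituted end should be favoured, with the new radical at C3 spread into the ring. It expected a clearly exothermic step because a carbon-carbon single bond would replace a pi bond and the product would gain benzylic stabilisation. The forecaster judged the isopropyl radical to be nucleophilic because its two methyl groups would stabilise the electron-poor centre. The ortho sulfonyl group should lower the acceptor orbital of the styrene unit, so polar effects should help a little in the transition state. The forecaster inferred an early transition state from the exothermic step and the polar match, with the forming C8-C2 bond still long. It expected the size of the secondary radical to matter little at that distance. The forecaster pictured an electronic climb from the loosely bound partners. It reasoned that the associated partners would have paid much of the entropy cost of meeting, and it expected a further free-energy charge from the tightening of soft intermolecular modes. The forecaster concluded with one free-energy barrier and one length for the forming bond.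

Now the calculation: energies are gas-phase free energy (low modes after Grimme, 1 atm and 298 K), counted from the complex of both partners. The origin of both energies and geometries is the neural network potential OrbMol v2.

The whole step comes out at a -24.8 kcal/mol reaction energy from the first minimum to the last. The climb to the transition state is a barrier of 8.1 kcal/mol, and the blind guess of 7.0 kcal/mol for the barrier was 1.1 kcal/mol too low. The start is one located arrangement of the partners, in one conformer, which need not be the lowest.

Next come the bonds around the radical centre. In the drawn product the vinyl double bond C8-C3 drops to a single bond. The optimised structures have C8-C3 of length 1.33 Å at the path's reactant end, a C8-C3 distance of 1.35 Å at the saddle and a C8-C3 distance of 1.49 Å at the path's end. C3-C9 is the link from the vinyl carbon to the ring, drawn as a single bond on both sides. Its three pictures show C3-C9 of length 1.48 Å at the reactant end, a C3-C9 distance of 1.46 Å at the saddle point and a C3-C9 distance of 1.41 Å at the path's product end.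

The remaining question is the new bond, which joins C8 to C2 in the product. The computation yields a C8-C2 length of 1.55 Å in the path's last minimum and a C8-C2 distance of 2.35 Å at the saddle point. The guess of 2.33 Å for C8-C2 ended up 0.02 Å too short. The potential imitates ωB97M-V with def2-TZVPD.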